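How far apart do the barriers of this step lie in two kinds of calculation, and what allowance does a next step of its class need?

Let us take it from the drawing, and here is the reaction: `N[C:5](O)=[O:8].O[C:2]1([OH:9])C[CH2:3]1>>N[C:5](O)([OH:8])[CH2:3]C[C:2](O)=[O:9]`. A carbon-carbon bond forms, a hydrogen-oxygen bond forms, a carbon-carbon bond breaks, a hydrogen-oxygen bond breaks, a carbon-oxygen single bond becomes a double bond and a carbon-oxygen double bond becomes a single bond: this step and the other members of its class, steps that start from two molecules, taken from a public data set and computed anew, share this pattern of bonds. The class takes in which changing bonds share an atom and leaves out all else in a structure; in size the members go up to 10 non-hydrogen atoms.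

Look at what sits on the reacting atoms. The first molecule is carbamic acid, whose C5 carries an amino group and a hydroxyl group besides its double bond to O8. The second is a cyclopropane with two hydroxyl groups on one carbon. That carbon is C2, and O9-H9 is one of its two hydroxyl groups. C3 is a ring methylene, bonded to C2 and to the third ring carbon, an unlabelled methylene.

Now the changes. The C3-C2 bond breaks and the ring opens, while the new C5-C3 bond joins the two molecules. O9-H9 breaks and O8-H9 forms, which carries H9 from O9 to O8. C2-O9 rises to a double bond, and C5-O8 drops to a single bond. At the saddle point the reacting atoms form a ring of six atoms.

The product is an open chain. C5 bears the amino group, two hydroxyl groups and C3, and C2 is the carbon of a carboxylic acid.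

Barriers from the separated molecules, in electronic energy, in the gas phase, on geometries optimised at B3LYP-D3(BJ)/def2-SVP. From M06-2X/def2-TZVP to ωB97M-V/def2-TZVP this step's barrier goes from 46.2 kcal/mol to 44.6 kcal/mol: by -1.6 kcal/mol. Of its class 119 steps are computed alike: for them that move has a median of +1.4 kcal/mol, and eight of ten lie between -0.2 kcal/mol and +2.2 kcal/mol: this step lies under the lower end of that span. The class's median move, +1.4 kcal/mol, is smaller than the allowance, so it is the allowance that counts; take the barrier at M06-2X/def2-TZVP of a next step computed alike and add the median of its class; the barrier at ωB97M-V/def2-TZVP should lie within 1.6 kcal/mol of that: eight of ten or more of the counted steps lay inside. This step's own two misses: 1.6 kcal/mol with nothing added, 3.0 kcal/mol with the median added (47.6 kcal/mol against 44.6 kcal/mol); the second is outside the allowance; on this step the median added makes the miss larger, not smaller. This step belongs to the 119 steps counted.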